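On seeing `Br[C:3]([CH:1]=[CH2:5])=[CH2:4].Clc1cccc(C[CH:7]=[O:6])c1>>Clc1cccc(C[C@@H:7]2[CH2:5][CH:1]=[C:3](Br)[CH2:4][O:6]2)c1`, the forecaster reasoned that C7 of the aldehyde would be the electrophilic atom. As drawn, from left to right, this step is a hetero-Diels-Alder reaction of a diene with a heterodienophile. Partner A is `[CH2:5]=[CH:1][C:3](=[CH2:4])Br`, which bears C1, C3, C4 and C5, and partner B is `[O:6]=[CH:7]Cc1cccc(Cl)c1`, which bears O6 and C7.

In the drawing the bromine sits on C3, and C4 and C5 are the two ends of the diene. C7 carries the chlorobenzyl group and is double bonded to O6. Two bonds form, C5-C7 and C4-O6, and they close a ring of six atoms. C5-C1 drops to a single bond, C3-C4 drops to a single bond, and C7-O6 drops to a single bond. C1-C3 rises to a double bond, and the bromine ends up on that ring double bond.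

The forecaster mistakenly reasoned that the lone pairs of the bromine on C3 would raise the density at C5, when in fact they donate toward the other end of the diene, C4. It expected C5-C7 to be the more developed bond at the transition state and C4-O6 to stay long. In the forecaster's view O6 would be the nucleophilic end of the carbonyl and would reach C4 late. The forecaster argued that a carbonyl without acid activation would be a poor partner. It thought the bromine would slightly lower the donating ability of the diene, and it judged that the lone alkyl group of the aldehyde would give no activation. The forecaster concluded that the step would be sluggish. It expected an early transition state because the bonds would still be long and the ring only partly formed.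

The calculation starts from the separate molecules. It places the HOMO of partner A at -6.8 eV at B3LYP-D3(BJ)/def2-SVP and the LUMO of partner A at -1.3 eV at B3LYP-D3(BJ)/def2-SVP. Next to them stand the HOMO of partner B at -6.7 eV at B3LYP-D3(BJ)/def2-SVP and the LUMO of partner B at -0.9 eV at B3LYP-D3(BJ)/def2-SVP. The gap from the HOMO of partner A to the LUMO of partner B at B3LYP-D3(BJ)/def2-SVP, 5.8 eV, is larger than the gap from the HOMO of partner B to the LUMO of partner A at B3LYP-D3(BJ)/def2-SVP, 5.5 eV.

Now the reacting pair. The path runs in one stage. At the transition state the reacting atoms form a ring of six atoms, and the shape is exo.

The finished ring has a C5-C7 distance of 1.53 Å at the product end of the path, and the saddle point has a C5-C7 distance of 2.06 Å at the transition state. The forecast of 2.10 Å for C5-C7 turned out 0.04 Å too long, which counts as a hit. Turning to the other new bond, the finished ring has a C4-O6 distance of 1.41 Å at the product end of the path, and the saddle point has a C4-O6 distance of 2.02 Å at the transition state. The forecast of 2.65 Å for C4-O6 turned out 0.63 Å too long.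

The charges are IAO charges and the bond orders are of Wiberg's kind, in the IAO basis, at B3LYP-D3(BJ)/def2-SVP. The saddle point has C5-C7 with a bond order of 0.46 at the transition state and C4-O6 with a bond order of 0.37. The diene skeleton has C1-C3 with a bond order of 1.40, C5-C1 with a bond order of 1.43 and C3-C4 with a bond order of 1.45. The carbonyl has C7-O6 with a bond order of 1.45. C5-C7 has covered 46% of the way to its product bond order, and C4-O6 has covered 37% of the way to its product bond order. On average the two forming bonds stand at 42% of their change in bond order, with a synchronicity of 0.90 at the transition state. The blind forecast that the transition state would be early does not hold: the saddle point is central.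

The charges come next. Across the two molecules, partner A has given up 0.18 e of charge at the transition state, and partner B has taken up 0.18 e of charge at the transition state. The aldehyde starts with 0.28 e on C7 at the reactant end of the path and -0.38 e on O6. At the saddle point these atoms carry 0.16 e on C7 at the transition state and -0.44 e on O6. The diene end that meets the oxygen starts with -0.28 e on C4 at the reactant end of the path and then carries -0.13 e on C4 at the transition state.

That leaves the energy. The setting, unless another is named: electronic energy with zero-point energy, M06-2X/def2-TZVP//B3LYP-D3(BJ)/def2-SVP, the gas phase, with a barrier measured from the separated molecules. The calculation gives the step a reaction energy of -24.3 kcal/mol in electronic energy with zero-point energy between the separate, relaxed molecules of the two sides at M06-2X/def2-TZVP//B3LYP-D3(BJ)/def2-SVP in the gas phase. The computed climb to the saddle point is a 28.2 kcal/mol barrier in electronic energy with zero-point energy above the separated molecules at M06-2X/def2-TZVP//B3LYP-D3(BJ)/def2-SVP in the gas phase. The blind forecast of 26.0 kcal/mol for the barrier in electronic energy with zero-point energy above the separated molecules at M06-2X/def2-TZVP//B3LYP-D3(BJ)/def2-SVP in the gas phase turned out 2.2 kcal/mol too low.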